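The forecaster had the drawn structures to go on, the list of bonds that change, the level and the medium, and nothing else: no energy, no distance and no charge from the calculation. What it had in front of it was this reaction: `C=[CH:7][NH:9][C:4](C)(N)[CH2:5]C>>C=[C-:7]/[NH+:9]=[C:4](\C)N.C[CH3:5]`.

On the left, C4 carries four groups: a methyl group, an amino group, the ethyl group through its methylene carbon C5, and the nitrogen N9. N9 bears one hydrogen and links C4 to the vinyl group, whose inner carbon C7 carries H7. On the right stand two fragments. One is ethane, in which C5 now holds the former H7. The other keeps the vinyl group and the amino group, with a formal minus charge on C7 and a formal plus charge on N9. So C7-H7 breaks, C4-C5 breaks, C5-H7 forms, and C4-N9 rises to a double bond. H7 has to cross from C7 to C5, and N9 and C4 lie between those two carbons.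

The forecaster reasoned that the ethyl group would leave as ethane in a concerted fragmentation. The forecaster argued that the vinylic C7-H7 bond would be strong and reluctant to hand over its hydrogen. It thought that the primary carbon C5 would gain no stabilization from receiving it. The forecaster pictured a bent hydrogen transfer. The forecaster judged the charge-separated product to be the main point. It reasoned that a vinyl anion next to an iminium should make the whole step strongly uphill. These features should all push the barrier up. The forecaster reasoned that so uphill a step should have a transition state resembling the products. It expected a late position along the path. At that point C4-C5 should be largely broken and C5-H7 nearly formed, while C7-H7 should be stretched. The forecaster expected C5-H7 to be somewhat shorter than C7-H7 at the transition state.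

Now for the calculation, starting with the energies of this step. Energies are given in electronic energy at ωB97M-V/def2-TZVP//B3LYP-D3(BJ)/def2-SVP in the gas phase, unless something else is named, and a barrier is counted from the minimum at the reactant end of the path. The step as a whole carries a 56.3 kcal/mol reaction energy in electronic energy between the minima at the two ends of the path at ωB97M-V/def2-TZVP//B3LYP-D3(BJ)/def2-SVP in the gas phase. The saddle point that caps the climb has a single imaginary frequency of 1484i cm-1. For the height of that climb, the calculation gives a barrier in electronic energy above the minimum at the reactant end of the path at ωB97M-V/def2-TZVP//B3LYP-D3(BJ)/def2-SVP in the gas phase that comes to 86.7 kcal/mol. The blind forecast of 68.0 kcal/mol for the barrier in electronic energy above the minimum at the reactant end of the path at ωB97M-V/def2-TZVP//B3LYP-D3(BJ)/def2-SVP in the gas phase was 18.7 kcal/mol too low.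

Next comes the hydrogen in transit. On the side it leaves, the optimised structures show C7-H7 measuring 1.09 Å at the reactant end of the path and C7-H7 measuring 1.40 Å at the transition state. The forecast of 1.58 Å for C7-H7 was 0.18 Å too long. On the side that receives it, the calculation has C5-H7 measuring 1.10 Å at the product end of the path and C5-H7 measuring 1.41 Å at the transition state. The forecast of 1.42 Å for C5-H7 was 0.01 Å too long, which counts as a hit. C5-H7 at the transition state, 1.41 Å, and C7-H7, 1.40 Å, are about the same. The tie between C4 and the ethyl group runs from C4-C5 measuring 1.55 Å at the reactant end of the path to C4-C5 measuring 2.60 Å at the transition state.

The remaining question is how far each bond has come at the saddle point, and for that charges are IAO charges and bond orders are Wiberg bond orders in the IAO basis, at B3LYP-D3(BJ)/def2-SVP. Around H7 the structure shows a C5-H7 bond order of 0.47 at the transition state and a C7-H7 bond order of 0.48. C5-H7 has made 50% of its change in bond order, and C7-H7 has made 50% of its change in bond order. In the same stretch of the reaction, along the path C7-H7 and C5-H7 change together. On the carbon and nitrogen frame, the structure has a C4-C5 bond order of 0.21 at the transition state and a C4-N9 bond order of 1.32. The bond order of C4-C5 at the transition state, 0.21, is smaller than that of C7-H7, 0.48. C4-C5 has made 78% of its change in bond order at the transition state.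

The carbon giving up the hydrogen carries a charge of -0.02 e on C7 at the reactant end of the path and a charge of -0.13 e on C7 at the transition state. The carbon taking it carries a charge of -0.25 e on C5 at the reactant end of the path and a charge of -0.46 e on C5 at the transition state.

Then the motion over the top. C5-H7 makes up 54% of the stretching of the three forming and breaking bonds in the imaginary mode, and C7-H7 makes up 45% of the stretching of the three forming and breaking bonds in the imaginary mode. C4-C5 makes up 0% of the stretching of the three forming and breaking bonds in the imaginary mode.

Last, the shape of the whole path. The path runs in one stage. The three forming and breaking bonds have made 59% of their change in bond order on average at the transition state, with a synchronicity of 0.84 at the transition state. As for the position of the saddle point, the blind forecast that the transition state would be late does not hold: the saddle point is central.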